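`C[C:7]#[N+:2][CH2-:6].CC(C)[C:4]#[C:9]C`

C7 carries a methyl group and is bonded to N2, which in turn holds the methylene end C6. The formal positive charge stands on N2 and the formal negative charge on C6. Across from them, the alkyne C4-C9 has an isopropyl group on C4 and a methyl group on C9. The reaction as drawn is `C[C:7]#[N+:2][CH2-:6].CC(C)[C:4]#[C:9]C>>CC(C)[C:4]1=[C:9](C)[CH2:6][N:2]=[C:7]1C`.

As drawn, from left to right, this step is a 1,3-dipolar cycloaddition of a nitrile ylide to an alkyne.

Which bonds are new? C7-C4 forms and C6-C9 forms, while C4-C9 and N2-C7 are drawn triple on the left and double on the right. The product holds a five-membered ring.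

How high should the climb be? The forecaster reasoned that the ylide would distort easily. It judged that the alkyl groups on the alkyne would offer no orbital activation. The forecaster expected the barrier to be set by the intrinsic reactivity of the ylide and by friction around the forming bonds. It expected a barrier somewhat above that of a bare alkyne.

How far down should the product lie? The forecaster reasoned that the reactant dipole would be high in energy. It expected the new sigma bonds to make the step strongly exothermic. It thought the alkyl groups on the ring would take back some of that energy.

What does the calculation say about the climb? Unless the sentence names something else, read every energy as electronic energy at ωB97M-V/def2-TZVP on geometries from B3LYP-D3(BJ)/def2-SVP in the gas phase and every barrier as measured from the separated molecules. The calculation assigns the step an 11.1 kcal/mol barrier at ωB97M-V/def2-TZVP//B3LYP-D3(BJ)/def2-SVP in the gas phase, in electronic energy, above the separated molecules. The blind forecast of 12.0 kcal/mol for the barrier in electronic energy above the separated molecules at ωB97M-V/def2-TZVP//B3LYP-D3(BJ)/def2-SVP in the gas phase proved 0.9 kcal/mol too high, which counts as a hit.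

What happens when the kind of energy changes? First in line stands a 12.0 kcal/mol barrier at ωB97M-V/def2-TZVP//B3LYP-D3(BJ)/def2-SVP in the gas phase, in electronic energy with zero-point energy, above the separated molecules. Then comes an 11.6 kcal/mol barrier at ωB97M-V/def2-TZVP//B3LYP-D3(BJ)/def2-SVP in the gas phase, in enthalpy, above the separated molecules. The next entry is a 24.2 kcal/mol barrier at ωB97M-V/def2-TZVP//B3LYP-D3(BJ)/def2-SVP in the gas phase, in free energy (harmonic, 1 atm), above the separated molecules. The low modes receive their own treatment in a 24.7 kcal/mol barrier at ωB97M-V/def2-TZVP//B3LYP-D3(BJ)/def2-SVP in the gas phase, in free energy (low modes after Grimme, 1 atm), above the separated molecules.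

One choice remains. The standard state of a free energy for dissolved molecules is the reference concentration to which every species is referred. The new reference brings a 22.3 kcal/mol barrier at ωB97M-V/def2-TZVP//B3LYP-D3(BJ)/def2-SVP in the gas phase, in free energy (harmonic, 1 M), above the separated molecules. The other treatment of the low modes then brings a 22.8 kcal/mol barrier at ωB97M-V/def2-TZVP//B3LYP-D3(BJ)/def2-SVP in the gas phase, in free energy (low modes after Grimme, 1 M), above the separated molecules.

What do other levels make of the same geometries? The barrier in electronic energy above the separated molecules in the gas phase, always with the saddle point and the minima on both sides as optimised at B3LYP-D3(BJ)/def2-SVP, comes to 8.6 kcal/mol at B3LYP-D3(BJ)/def2-SVP, 10.4 kcal/mol at B3LYP-D3(BJ)/def2-TZVP, 9.2 kcal/mol at PBE0-D3(BJ)/def2-TZVP, 11.4 kcal/mol at ωB97X-D/6-311+G(d,p) and 11.1 kcal/mol at ωB97M-V/def2-TZVP.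

How far does each stand from the level of the geometries? First, with B3LYP-D3(BJ)/def2-SVP as the reference, B3LYP-D3(BJ)/def2-TZVP//B3LYP-D3(BJ)/def2-SVP gives a barrier, counted from the separated molecules, that is 1.8 kcal/mol higher, in electronic energy in the gas phase. Next, with B3LYP-D3(BJ)/def2-SVP as the reference, PBE0-D3(BJ)/def2-TZVP//B3LYP-D3(BJ)/def2-SVP moves the barrier, counted from the separated molecules, by no more than 0.6 kcal/mol, in electronic energy in the gas phase: the two values count as about the same. Finally, with B3LYP-D3(BJ)/def2-SVP as the reference, ωB97X-D/6-311+G(d,p)//B3LYP-D3(BJ)/def2-SVP gives a barrier, counted from the separated molecules, that is 2.8 kcal/mol higher, in electronic energy in the gas phase.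

What does a continuum around the molecules do? For the first solvent, the barrier, counted from the separated molecules, rises by 1.7 kcal/mol on the way from the gas phase into a conductor-like polarizable continuum model of acetonitrile, at B3LYP-D3(BJ)/def2-SVP, in electronic energy. Likewise, the barrier, counted from the separated molecules, rises by 2.3 kcal/mol on the way from the gas phase into the SMD (solvation model based on density) continuum model of acetonitrile, at B3LYP-D3(BJ)/def2-SVP, in electronic energy. For the second solvent, the barrier, counted from the separated molecules, moves by 1.0 kcal/mol on the way from the gas phase into a conductor-like polarizable continuum model of toluene, at B3LYP-D3(BJ)/def2-SVP, in electronic energy: the two values count as about the same. Last, the barrier, counted from the separated molecules, rises by 2.0 kcal/mol on the way from the gas phase into the SMD (solvation model based on density) continuum model of toluene, at B3LYP-D3(BJ)/def2-SVP, in electronic energy.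

Where does the step lead? The path ends with a reaction energy of -84.4 kcal/mol at B3LYP-D3(BJ)/def2-SVP in the gas phase, in electronic energy, between the minima at the two ends of the path. The same minima show a reaction energy of -89.6 kcal/mol at ωB97M-V/def2-TZVP//B3LYP-D3(BJ)/def2-SVP in the gas phase, in electronic energy, between the minima at the two ends of the path. The separate molecules show a reaction energy of -93.2 kcal/mol at ωB97M-V/def2-TZVP//B3LYP-D3(BJ)/def2-SVP in the gas phase, in electronic energy, between the separate, relaxed molecules of the two sides. The blind forecast of -67.0 kcal/mol for the reaction energy in electronic energy between the separate, relaxed molecules of the two sides at ωB97M-V/def2-TZVP//B3LYP-D3(BJ)/def2-SVP in the gas phase proved 26.2 kcal/mol too high.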